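I begin at the reactant end, where no bond has changed yet. Two separate molecules lie in front of me. One is `C=CCN=[N+]=[N-]`, the other is `C/C=C/OC`. I write the step out with its labels: `C=CC[N:9]=[N+:4]=[N-:2].CO/[CH:6]=[CH:7]/C>>C=CC[N:9]1[N:4]=[N:2][C@H:6](OC)[C@H:7]1C`.

The step drawn here, read from left to right, is a 1,3-dipolar cycloaddition of an azide to an alkene.

Now I read the atoms. The azide chain runs N9, N4, N2. N9 carries a three-carbon chain that ends in its own carbon-carbon double bond. That outer double bond is drawn alike on both sides of the arrow, so I set it aside. In the other molecule, C6 and C7 share a double bond. C6 bears the methoxy group. C7 bears the methyl group.

Two bonds form: N9-C7 and N2-C6. Each one joins an end of the azide chain to a carbon of that double bond. N4 sits in the middle and gains no new partner. The product as drawn holds a ring of five atoms: N9, N4, N2, C6 and C7. C7-C6 drops to a single bond. N9-N4 drops to a single bond. N4-N2 is drawn double on both sides. The methoxy group stays on C6, and the methyl group stays on C7.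

That settles the drawing. I will follow the new bonds by length and by order. Bond orders are Wiberg bond orders in the IAO basis. I fix the setting for the energies now. The setting, unless another is named: electronic energy, B3LYP-D3(BJ)/def2-SVP, the gas phase, with a barrier measured from the complex of the two partners.

I look at N9 and C7, then at N2 and C6. 26% of the way along the stretch of the path in which the bonds change, the electronic energy at B3LYP-D3(BJ)/def2-SVP in the gas phase lies 17.5 kcal/mol above the complex of the two partners; N9-C7 measures 2.28 Å (bond order 0.18), N2-C6 measures 2.35 Å (0.18).

How high is the top of the path? The calculation gives a barrier of 19.5 kcal/mol at B3LYP-D3(BJ)/def2-SVP in the gas phase, in electronic energy, above the complex of the two partners. Beside it stands a barrier of 24.4 kcal/mol at ωB97M-V/def2-TZVP//B3LYP-D3(BJ)/def2-SVP in the gas phase, in electronic energy, above the complex of the two partners.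

Where does the transition state lie? The transition state is reached at 40% of the stretch of the path in which the bonds change.

How far have the bond changes come at that point? Judged by how far the bond changes have come at the transition state, 34% on average (under 40% early, over 60% late), the transition state is early; the per cent of the stretch says where it lies on the way, which is another measure.

Do N9-C7 and N2-C6 change together or one after the other? Along the path N2-C6 and N9-C7 change together. Along the path the bonds change in one stage.

And at the transition state, does one of the two stand further along? N2-C6 and N9-C7 are about equally far along at the transition state.

I go past the top and look at N9-C7 and N2-C6 once more. 74% of the way along the stretch of the path in which the bonds change, the electronic energy at B3LYP-D3(BJ)/def2-SVP in the gas phase lies 4.8 kcal/mol above the complex of the two partners; N9-C7 measures 1.80 Å (bond order 0.73), N2-C6 measures 1.83 Å (0.73). At 74% of that stretch the path is not yet at its end: the energy there lies 29.3 kcal/mol above the minimum at the product end of the path. For the whole step I get a reaction energy of -24.5 kcal/mol at B3LYP-D3(BJ)/def2-SVP in the gas phase, in electronic energy, between the minima at the two ends of the path.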